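`C/[N+:1]([CH2-:6])=[CH:2]\C#N.C[CH:7]=[CH2:9]>>C[N:1]1[CH2:6][CH2:9][C@H:7](C)[C@H:2]1C#N`

`C/[N+:1]([CH2-:6])=[CH:2]\C#N.FC(F)(F)[CH:7]=[CH2:9]>>C[N:1]1[CH2:6][CH2:9][C@H:7](C(F)(F)F)[C@H:2]1C#N`

The two reactions shown share their class: either one, taken from left to right as drawn, is a 1,3-dipolar cycloaddition of an azomethine ylide to an alkene.

The methyl member and the trifluoromethyl member share one left-hand molecule, the azomethine ylide, whose N1 carries a methyl group and a positive charge and is bonded to the methylene end C6, with the negative charge, and to C2, which bears the cyano group. Each member sets beside it an alkene with the double bond C7-C9, where C9 is a methylene end. The right-hand side of each reaction is one molecule, a five-membered ring with one nitrogen and four carbons. This ring runs from N1 through C2, C7 and C9 to C6 and back to N1. Two new bonds stand there that the left-hand side lacks: C2-C7 forms and C6-C9 forms. C7-C9 drops to a single bond. The carbon-nitrogen double bond of the ylide is gone, with a single bond in its place, and the two formal charges are gone as well. The one group that is changed is the substituent on C7: a methyl group in the methyl member, a trifluoromethyl group in the trifluoromethyl member. On the left-hand side it sits on the alkene carbon C7, directly on an atom whose bonds change; on the right-hand side it sits on the same atom, now a ring carbon bonded to C2 and C9.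

What is compared throughout is the reaction energy at B3LYP-D3(BJ)/def2-SVP in the gas phase; right-hand side less left-hand side, taken between the separate, relaxed molecules of the two sides: that is either member's reaction energy; the same structures, optimised at B3LYP-D3(BJ)/def2-SVP, are used for both kinds of energy, and the harmonic frequencies come from that level; lower means more negative or less positive, and a lower member is named only where the two differ by more than 1.0 kcal/mol; in the zero-point-corrected energy each molecule's electronic energy is raised by the zero-point energy of its harmonic vibrations. The reaction energies in electronic energy are -57.7 kcal/mol (the methyl member) and -59.9 kcal/mol (the trifluoromethyl member); the trifluoromethyl member's reaction energy is the lower of the two, by 2.2 kcal/mol. For the reaction energy in the zero-point-corrected energy the calculation returns -52.1 kcal/mol for the methyl member and -54.8 kcal/mol for the trifluoromethyl member; the two differ by 2.7 kcal/mol, with the trifluoromethyl member the lower. On paper, the trifluoromethyl member's reaction forwards and the methyl member's backwards add up to an exchange, whose energy is the trifluoromethyl member's reaction energy less the methyl member's. The methyl member's reaction energy shifts by +5.6 kcal/mol between electronic energy and the zero-point-corrected energy; the trifluoromethyl member's shifts by +5.1 kcal/mol; the difference was -2.2 kcal/mol and becomes -2.7 kcal/mol: a change of 0.5 kcal/mol. Within the class (381 counted pairs from 354 reactions), signs aside, the median is 5.2 kcal/mol for a reaction energy's shift and 0.3 kcal/mol for a difference's change, and 0.6 kcal/mol bounds the change in eight pairs out of ten; for the 298 pairs that can be ranked in electronic energy, the ranking in the zero-point-corrected energy is the same in 289, reversed in none and too close to call in 9; this pair is part of that count. If the pair is a new one of this class, take the difference in the zero-point-corrected energy to be its value in electronic energy: within 0.6 kcal/mol of that value eight times out of ten; in 289 of the 298 ranked pairs the lower member stays the same; one reaction energy alone shifts by 5.2 kcal/mol in the median, at least double the 0.3 kcal/mol of a difference; the counts compare one setting with the other and give no verdict on the harmonic treatment. For this pair the rule is off by 0.5 kcal/mol, a miss within the 0.6 kcal/mol that covers eight pairs in ten; in electronic energy as in the zero-point-corrected energy, the lower reaction energy belongs to the trifluoromethyl member.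

How often such an estimate holds was counted on some computed cases of the class; for further cases it may hold less often.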